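Question: for the step `C[CH:1](C)[C:6](=O)CN.[O:8]=[NH:7]>>C[CH:1](C)[NH:7][O:8][C:6](=O)CN`, how high is the barrier, and what does the transition state look like?

Answer. The forecaster could see the structures, the bonds that change, the level and the medium, and it could see no number of the calculation. Partner A is `C[CH:1](C)[C:6](=O)CN`, which bears C1 and C6, and partner B is `[NH:7]=[O:8]`, which bears N7 and O8. As drawn, C1 is the central carbon of the isopropyl group and C6 is the carbonyl carbon, which also carries the aminomethyl group. In the product the nitrogen-oxygen unit stands between these two carbons: C1-N7 and C6-O8 form, C1-C6 breaks, and N7-O8 drops to a single bond.

The forecaster pictured an insertion of the nitrogen-oxygen unit into C1-C6 in one concerted motion. It reasoned that C1, C6, O8 and N7 would make a tight ring of four atoms. The forecaster argued that C6 should accept the new bond from O8 readily. The secondary carbon C1 should tolerate the partial positive character of the shift onto nitrogen, and that should lower the cost of the migration. Breaking a carbon-carbon single bond in so tight a ring should still be costly, since the forecaster expected poor orbital overlap there. The forecaster reasoned from these points to a figure for the barrier. For the saddle point it expected C1-C6 to be on the way to breaking and C1-N7 to be partly formed. The forecaster judged bond breaking and bond making to be balanced, and it concluded that the transition state would be central.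

Now the calculation. For the height of the climb, what follows is electronic energy at ωB97M-V/def2-TZVP on geometries from B3LYP-D3(BJ)/def2-SVP in the gas phase wherever nothing else is named, with each barrier counted from the separated molecules. The energy of the transition state divides into the cost of distorting each partner and the contact between the two distorted partners: the 58.4 kcal/mol of electronic energy to distort partner A, the 7.3 kcal/mol of electronic energy to distort partner B and the electronic interaction energy of -6.2 kcal/mol between them add up to the barrier of 59.5 kcal/mol in electronic energy above the separated molecules at B3LYP-D3(BJ)/def2-SVP in the gas phase. Of the two distortions, the electronic distortion energy of partner A at B3LYP-D3(BJ)/def2-SVP in the gas phase, 58.4 kcal/mol, is larger than that of partner B, 7.3 kcal/mol. The height that answers the question is a barrier of 68.5 kcal/mol in electronic energy above the separated molecules at ωB97M-V/def2-TZVP//B3LYP-D3(BJ)/def2-SVP in the gas phase. The blind forecast of 55.0 kcal/mol for the barrier in electronic energy above the separated molecules at ωB97M-V/def2-TZVP//B3LYP-D3(BJ)/def2-SVP in the gas phase lies 13.5 kcal/mol under the calculated value.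

Next comes the geometry. For the bond that must break, the optimised structures have C1-C6 at 1.52 Å at the reactant end of the path and C1-C6 at 2.14 Å at the transition state. The forecast of 2.10 Å for C1-C6 is 0.04 Å shorter than the calculated value and counts as a hit. The new bond on nitrogen measures C1-N7 at 1.47 Å at the product end of the path, and the saddle point has C1-N7 at 2.22 Å at the transition state. The forecast of 2.05 Å for C1-N7 is 0.17 Å shorter than the calculated value. The new bond on oxygen pairs C6-O8 at 1.86 Å with C6-O8 at 1.35 Å at the product end of the path.

The electrons come after the geometry, and bond orders are Wiberg bond orders in the IAO basis and charges are IAO charges, at B3LYP-D3(BJ)/def2-SVP. The frontier orbitals of the two partners offer a gap of 3.3 eV from the HOMO of partner A to the LUMO of partner B at B3LYP-D3(BJ)/def2-SVP and a gap of 6.0 eV from the HOMO of partner B to the LUMO of partner A at B3LYP-D3(BJ)/def2-SVP. In the charge balance, partner A has given up 0.27 e of charge at the transition state, and partner B has taken up 0.27 e of charge at the transition state. Within partner B, the oxygen shows a charge of -0.21 e on O8 at the reactant end of the path and a charge of -0.37 e on O8 at the transition state. Its neighbour shows a charge of -0.01 e on N7 at the reactant end of the path and a charge of -0.13 e on N7 at the transition state.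

The second half of the question remains: how far have the bonds come? The three bonds that form or break stand as C1-C6 with a bond order of 0.35, C1-N7 with a bond order of 0.35 and C6-O8 with a bond order of 0.35. The link inside partner B has N7-O8 with a bond order of 1.33. Measured against their end points, C1-C6 stands at 64% of its change in bond order, and C1-N7 stands at 35% of its change in bond order. C6-O8 stands at 29% of its change in bond order. At the transition state, C1-N7 is less advanced than C1-C6, and at the transition state, C1-C6 is further along than C6-O8. By this measure bond breaking runs ahead of bond making, against the forecaster's guess that the two would be balanced. Along the path the bonds change in one stage. The three forming and breaking bonds have made 42% of their change in bond order on average at the transition state. The blind forecast that the transition state would be central holds: the saddle point is central.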